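`C[CH:2]=[N+:7]=[N-:1].C[C:8](Oc1ccccc1)=[CH2:3]`

Which number do I quote when someone asks for the barrier of this step?

Let us begin with the bonds: C2-C3 and N1-C8 are the two bonds that form in `C[CH:2]=[N+:7]=[N-:1].C[C:8](Oc1ccccc1)=[CH2:3]>>C[C@H:2]1[N:7]=[N:1][C@:8](C)(Oc2ccccc2)[CH2:3]1`. C2-N7 drops to a single bond, and C3-C8 drops to a single bond. Look at the left side of the drawing. C2 carries a methyl group and is joined to N7, and N7 is joined to the terminal N1. In the other partner, C3 is a methylene end, double-bonded to C8, and C8 holds a methyl group and a phenoxy group. On the right, C2, N7, N1, C8 and C3 make up a ring of five atoms.

The step drawn here, read from left to right, is a 1,3-dipolar cycloaddition of a diazo compound to an alkene.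

One saddle point lies between these two ends, and your question is about that point. How high does it stand? Does its height depend on the kind of energy we count? And what does the choice of standard state do to a free energy?

We need a convention for the numbers: unless something else is named, barriers are counted from the separated molecules and given in electronic energy, in the gas phase, at ωB97M-V/def2-TZVP//B3LYP-D3(BJ)/def2-SVP. The calculation gives a barrier of 18.0 kcal/mol above the separated molecules, in electronic energy at ωB97M-V/def2-TZVP//B3LYP-D3(BJ)/def2-SVP in the gas phase. This is our starting number, so now we walk through the kinds of energy one at a time.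

Zero-point energy is the next term, and with it we have a barrier of 19.3 kcal/mol above the separated molecules, in electronic energy with zero-point energy at ωB97M-V/def2-TZVP//B3LYP-D3(BJ)/def2-SVP in the gas phase. Enthalpy comes after that, as a barrier of 18.6 kcal/mol above the separated molecules, in enthalpy at ωB97M-V/def2-TZVP//B3LYP-D3(BJ)/def2-SVP in the gas phase. The barrier, counted from the separated molecules, moves by 0.6 kcal/mol when enthalpy takes the place of electronic energy at B3LYP-D3(BJ)/def2-SVP in the gas phase: the two values count as about the same.

The next kind is free energy, and here the saddle point has a barrier of 32.5 kcal/mol above the separated molecules, in free energy (harmonic, 1 atm) at ωB97M-V/def2-TZVP//B3LYP-D3(BJ)/def2-SVP in the gas phase. The barrier, counted from the separated molecules, rises by 14.5 kcal/mol when free energy (harmonic, 1 atm) takes the place of electronic energy at B3LYP-D3(BJ)/def2-SVP in the gas phase. The treatment of the low modes is the next thing to vary, and it yields a barrier of 32.8 kcal/mol above the separated molecules, in free energy (low modes after Grimme, 1 atm) at ωB97M-V/def2-TZVP//B3LYP-D3(BJ)/def2-SVP in the gas phase.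

The last thing to vary is the standard state. The standard state of a free energy for a dissolved species is the reference concentration at which that species is counted, given in moles per litre. With this reference, the harmonic treatment yields a barrier of 30.6 kcal/mol above the separated molecules, in free energy (harmonic, 1 M) at ωB97M-V/def2-TZVP//B3LYP-D3(BJ)/def2-SVP in the gas phase. The treatment of the low modes after Grimme yields a barrier of 30.9 kcal/mol above the separated molecules, in free energy (low modes after Grimme, 1 M) at ωB97M-V/def2-TZVP//B3LYP-D3(BJ)/def2-SVP in the gas phase.

All of these numbers belong to one saddle point, so whichever one you quote, name its kind and its standard state with it. Now for where the step leads.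

The step ends in a -35.3 kcal/mol reaction energy between the minima at the two ends of the path, in electronic energy at ωB97M-V/def2-TZVP//B3LYP-D3(BJ)/def2-SVP in the gas phase. It also carries a -26.2 kcal/mol reaction energy between the minima at the two ends of the path, in electronic energy at B3LYP-D3(BJ)/def2-SVP in the gas phase.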